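`FC(F)(F)/[CH:7]=[CH:2]/[CH:3]=[CH2:4].Fc1cc(F)cc(C[CH:6]=[O:8])c1`

A trifluoromethyl group sits on C7 of the diene `[CH2:4]=[CH:3]/[CH:2]=[CH:7]/C(F)(F)F`, at one end of its chain of four carbon atoms, and a plain methylene, C4, stands at the opposite end. The two inner carbon atoms, C2 and C3, each carry one hydrogen atom and no group. The partner is the aldehyde `[O:8]=[CH:6]Cc1cc(F)cc(F)c1`. Its carbonyl carbon C6 bears one hydrogen atom and a methylene link to a benzene ring, and O8 is the carbonyl oxygen. That ring has two fluorine atoms, each meta to the link, and none of its atoms belongs to the reacting set. With labels on the reacting atoms, the reaction of this pair reads `FC(F)(F)/[CH:7]=[CH:2]/[CH:3]=[CH2:4].Fc1cc(F)cc(C[CH:6]=[O:8])c1>>Fc1cc(F)cc(C[C@H:6]2[CH2:4][CH:3]=[CH:2][C@@H:7](C(F)(F)F)[O:8]2)c1`.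

Three further dienes meet the same aldehyde, and each differs from the first at C7 alone. The diene `[CH2:4]=[CH:3]/[CH:2]=[CH:7]/Br` carries a bromine atom there, `[CH2:4]=[CH:3]/[CH:2]=[CH:7]/C` carries a methyl group, and `[CH2:4]=[CH:3][CH:2]=[CH2:7]` carries a second hydrogen atom, which makes C7 a methylene end like C4. In every member two bonds form, C4-C6 and C7-O8, and the reacting atoms make a ring of six atoms at the transition state. As drawn, C6-O8 drops to a single bond, C4-C3 drops to a single bond, C2-C7 drops to a single bond, and C3-C2 rises to a double bond. The product ring, drawn for the bromo member as `Fc1cc(F)cc(C[C@H:6]2[CH2:4][CH:3]=[CH:2][C@@H:7](Br)[O:8]2)c1`, holds O8, C6, C4, C3, C2 and C7, with its one double bond between C3 and C2. In that ring O8 is bonded to both C6 and C7.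

The varied group therefore sits directly on a reacting atom, the carbon that takes up the oxygen, while C4 lies at the opposite end of the diene chain. By the atom attached to C7 the members fall into three sets: carbon in the trifluoromethyl and methyl members, bromine in the bromo member, hydrogen in the hydrogen member. The two carbon groups differ in what that carbon carries, three fluorine atoms or three hydrogen atoms. The products give a second grouping. The product `Fc1cc(F)cc(C[C@H:6]2[CH2:4][CH:3]=[CH:2][CH2:7][O:8]2)c1` of the hydrogen member has one stereocentre, at C6, and the products of the other three members have two, at C6 and C7.

How would such a group act on the barrier? From the structures one would expect the carbonyl to be the electron-poor partner. The diene would then have to supply electron density. The forecaster reasoned that the barrier should depend on how well the group on C7 raised the nucleophilicity of the diene at C4. The methyl group was expected to donate and to raise the occupied frontier orbital of the diene. It should therefore give the lowest barrier. The unsubstituted diene would serve as the reference and should come next. The forecaster judged that bromine would withdraw inductively and donate only weakly through its lone pairs. This mild deactivation would place the bromo member third. The forecaster expected the trifluoromethyl group to withdraw strongly with no compensating donation. That group should drain density from C4 and should make C7 a poorer partner for the incoming oxygen, and it would give the highest barrier of the four.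

For the comparison of the four members, what follows is electronic energy at ωB97M-V/def2-TZVP on geometries from B3LYP-D3(BJ)/def2-SVP in the gas phase, with each barrier counted from the separated molecules, wherever nothing else is named. The blind forecast that the barriers would rise in the order the methyl member, the hydrogen member, the bromo member and the trifluoromethyl member does not hold: in rising order of the barrier in electronic energy above the separated molecules at ωB97M-V/def2-TZVP//B3LYP-D3(BJ)/def2-SVP in the gas phase: the methyl member, 19.7 kcal/mol; the bromo member, 22.1 kcal/mol; the hydrogen member, 23.6 kcal/mol; the trifluoromethyl member, 24.7 kcal/mol. Across the series the calculation gives a range of 5.0 kcal/mol between the lowest and the highest value of the barrier in electronic energy above the separated molecules at ωB97M-V/def2-TZVP//B3LYP-D3(BJ)/def2-SVP in the gas phase in the series. The geometries carry energies of their own, and with them the series shows a range of 4.6 kcal/mol between the lowest and the highest value of the barrier in electronic energy above the separated molecules at B3LYP-D3(BJ)/def2-SVP in the gas phase in the series.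

What else changes from member to member? One candidate is the energy of the whole conversion of diene and aldehyde into the ring. The trifluoromethyl group on C7 comes with a reaction energy of -29.5 kcal/mol in electronic energy between the separate, relaxed molecules of the two sides at ωB97M-V/def2-TZVP//B3LYP-D3(BJ)/def2-SVP in the gas phase for the trifluoromethyl member. Bromine on C7 brings a reaction energy of -32.5 kcal/mol in electronic energy between the separate, relaxed molecules of the two sides at ωB97M-V/def2-TZVP//B3LYP-D3(BJ)/def2-SVP in the gas phase for the bromo member. The methyl group goes with a reaction energy of -30.5 kcal/mol in electronic energy between the separate, relaxed molecules of the two sides at ωB97M-V/def2-TZVP//B3LYP-D3(BJ)/def2-SVP in the gas phase for the methyl member. The plain diene gives a reaction energy of -29.3 kcal/mol in electronic energy between the separate, relaxed molecules of the two sides at ωB97M-V/def2-TZVP//B3LYP-D3(BJ)/def2-SVP in the gas phase for the hydrogen member. Does the reaction energy go along with the barrier here?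

Among the four members, in three of the four pairs that differ in both, the lower barrier in electronic energy above the separated molecules at ωB97M-V/def2-TZVP//B3LYP-D3(BJ)/def2-SVP in the gas phase goes with the lower reaction energy between the separate, relaxed molecules of the two sides, in the other one with the higher; in two further pairs the barrier differs though the reaction energy does not.

The next quantity is the C4-C6 distance at the transition state. In rising order of the length of C4-C6 at the transition state: the bromo member, 1.92 Å; the methyl member, 1.98 Å, and the trifluoromethyl member, 1.99 Å, about the same; the hydrogen member, 2.03 Å. Does that distance go along with the barrier?

Among the four members, in three of the five pairs that differ in both, the lower barrier in electronic energy above the separated molecules at ωB97M-V/def2-TZVP//B3LYP-D3(BJ)/def2-SVP in the gas phase goes with the shorter C4-C6 distance at the transition state, in the other two with the longer: the two do not go one way together; in one further pair the barrier differs though that distance does not.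

The C7-O8 distance comes next. In rising order of the length of C7-O8 at the transition state: the hydrogen member, 2.06 Å, and the trifluoromethyl member, 2.06 Å, about the same; the methyl member, 2.13 Å, and the bromo member, 2.16 Å, about the same. And does the C7-O8 distance go along with the barrier?

Among the four members, in every pair that differs in both, the lower barrier in electronic energy above the separated molecules at ωB97M-V/def2-TZVP//B3LYP-D3(BJ)/def2-SVP in the gas phase goes with the longer C7-O8 distance at the transition state; in two further pairs the barrier differs though that distance does not.

Bond order gives a second measure of the same two bonds. By bond order is meant the Wiberg bond order in the IAO basis, at B3LYP-D3(BJ)/def2-SVP. C4-C6 stands at 51% of its change in bond order at the transition state of the trifluoromethyl member, and C4-C6 stands at 54% of its change in bond order at the transition state of the bromo member. C4-C6 stands at 52% of its change in bond order at the transition state of the methyl member, and C4-C6 stands at 49% of its change in bond order at the transition state of the hydrogen member. For the carbon-oxygen bond, in rising order of the share of its change in bond order that C7-O8 has made at the transition state: the bromo member, 25%; the methyl member, 31%, and the hydrogen member, 35%, and the trifluoromethyl member, 35%, about the same. Within single members, at the transition state of the bromo member, C7-O8 is less advanced than C4-C6, and at the transition state of the methyl member, C7-O8 is less advanced than C4-C6. Along the reaction path, the transition state of the trifluoromethyl member is central, the transition state of the methyl member is central and the transition state of the hydrogen member is central. The transition state of the bromo member is early.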